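Notes to self on what "the barrier" means for this cycloaddition. Start with the drawn structures. The diene is `[CH2:7]=[CH:9][C:2](=[CH2:3])S(C)(=O)=O`: the methylsulfonyl group sits on C2, an inner carbon, and the two methylene ends are C3 and C7. The partner is `[CH2:1]=[CH:4]C=O`, with the aldehyde group on C4 and a bare methylene at C1. With labels the step is `CS(=O)(=O)[C:2]([CH:9]=[CH2:7])=[CH2:3].O=C[CH:4]=[CH2:1]>>CS(=O)(=O)[C:2]1=[CH:9][CH2:7][C@H:4](C=O)[CH2:1][CH2:3]1`. C7-C4 forms and C3-C1 forms, and the reacting atoms make a ring of six at the transition state, in the exo shape, with the aldehyde's carbonyl group s-cis to the reacting double bond beside it. In the product the sulfonyl group is still on the ring double bond, while the aldehyde group hangs on a saturated carbon.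

The forecaster reasoned that both partners carry electron-withdrawing groups and that their frontier orbitals should pair up poorly. It expected this to push the barrier above that of a plain hydrocarbon diene with the same enal. For the reaction energy the forecaster thought of two pi bonds traded for two sigma bonds in a cyclohexene. It expected the sulfonyl group to stay conjugated as a help to the product, and it expected the aldehyde's lost conjugation to be a cost.

Convention before any number: the level is ωB97M-V/def2-TZVP//B3LYP-D3(BJ)/def2-SVP in the gas phase and the energies are given in electronic energy, unless something else is named; a barrier is counted from the separated molecules. For the saddle point the calculation gives a 14.2 kcal/mol barrier in electronic energy above the separated molecules at ωB97M-V/def2-TZVP//B3LYP-D3(BJ)/def2-SVP in the gas phase. On the height, the blind forecast of 21.0 kcal/mol for the barrier in electronic energy above the separated molecules at ωB97M-V/def2-TZVP//B3LYP-D3(BJ)/def2-SVP in the gas phase lies 6.8 kcal/mol over the calculated value. The blind forecast of -37.0 kcal/mol for the reaction energy in electronic energy between the separate, relaxed molecules of the two sides at ωB97M-V/def2-TZVP//B3LYP-D3(BJ)/def2-SVP in the gas phase lies 12.6 kcal/mol over the calculated value.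

Now the kind of energy, one rung at a time. With vibrations at their ground level included, there is a 16.1 kcal/mol barrier in electronic energy with zero-point energy above the separated molecules at ωB97M-V/def2-TZVP//B3LYP-D3(BJ)/def2-SVP in the gas phase. The enthalpy of activation is the enthalpy of the transition state minus that of the starting point, thermal terms included. Here it comes out as a 15.3 kcal/mol barrier in enthalpy above the separated molecules at ωB97M-V/def2-TZVP//B3LYP-D3(BJ)/def2-SVP in the gas phase. The plain harmonic free energy yields a 28.4 kcal/mol barrier in free energy (harmonic, 1 atm) above the separated molecules at ωB97M-V/def2-TZVP//B3LYP-D3(BJ)/def2-SVP in the gas phase. Treating the low modes differently leaves a 29.3 kcal/mol barrier in free energy (low modes after Grimme, 1 atm) above the separated molecules at ωB97M-V/def2-TZVP//B3LYP-D3(BJ)/def2-SVP in the gas phase. Changing the standard state of that last one, I get a 27.4 kcal/mol barrier in free energy (low modes after Grimme, 1 M) above the separated molecules at ωB97M-V/def2-TZVP//B3LYP-D3(BJ)/def2-SVP in the gas phase.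

Next, from where the count starts. With the other starting point, the same saddle point has a 17.4 kcal/mol barrier in electronic energy above the complex of the two partners at ωB97M-V/def2-TZVP//B3LYP-D3(BJ)/def2-SVP in the gas phase. In free energy from that complex it has a 20.1 kcal/mol barrier in free energy (low modes after Grimme, 1 atm) above the complex of the two partners at ωB97M-V/def2-TZVP//B3LYP-D3(BJ)/def2-SVP in the gas phase.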